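Which bonds does this step make and break, and what is each molecule on the two sides of the arrow?

The bonds at stake stand in `FC(F)(F)OC[C:1]#[CH:6].Cl[B:8](Cl)[Cl:5]>>FC(F)(F)OC/[C:1](=[CH:6]/[B:8](Cl)Cl)[Cl:5]`: C6-B8 and C1-Cl5 form, and B8-Cl5 breaks. The step drawn here, read from left to right, is a haloboration of an alkyne, boron and the halogen adding to one side over four centres.

The alkyne on the left, `[CH:6]#[C:1]COC(F)(F)F`, is a terminal one: C6 is its end carbon and carries a hydrogen, while C1 carries a methylene group. That methylene group is joined to an oxygen, and the oxygen bears a trifluoromethyl group. The other reactant, `Cl[B:8](Cl)[Cl:5]`, is boron trichloride, with B8 joined to three chlorines, of which Cl5 is one. The product, `FC(F)(F)OC/[C:1]([Cl:5])=[CH:6]/[B:8](Cl)Cl`, is one molecule made from these two, with no atom lost. C6-C1, a triple bond on the left, is a double bond on the right. On that double bond, C6 carries a hydrogen and B8, and B8 carries two chlorines. C1 carries Cl5 and the methylene group. The drawing places B8 and Cl5 cis to each other across C6-C1, with B8 trans to the methylene group.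

Each reaction energy is taken between the separate, relaxed molecules of the two sides; one set of geometries, optimised at B3LYP-D3(BJ)/def2-SVP, serves both levels; electronic energies in the gas phase are used throughout. At B3LYP-D3(BJ)/def2-SVP this step's reaction energy is -25.2 kcal/mol; at B3LYP-D3(BJ)/def2-TZVP it is -22.2 kcal/mol: a shift of +3.0 kcal/mol. In this class, with 62 steps counted, the median shift is +3.1 kcal/mol and eight of ten fall between +2.4 kcal/mol and +4.0 kcal/mol; among those counted, this step lies inside that span. For a further step of this class, the estimate of the reaction energy at B3LYP-D3(BJ)/def2-TZVP is the value at B3LYP-D3(BJ)/def2-SVP plus 3.1 kcal/mol; the margin is 0.9 kcal/mol, as far as that span reaches from the median; what the margin covers is the shift's spread among the counted steps, not the error of either level. Applied to this step, the rule turns -25.2 kcal/mol into -22.1 kcal/mol (plus 3.1 kcal/mol), against -22.2 kcal/mol at B3LYP-D3(BJ)/def2-TZVP, a gap of 0.1 kcal/mol, inside the margin.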